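`CC[C@@:5]1(C2CC2)[CH2:3][C:9](=O)[O:1]1`

Let us put the two molecules on the board and read them before we reach for any energy. Both are built on a four-membered lactone ring. Going round it, we meet O1, then C9 with its carbonyl oxygen, then C3 as a methylene, then C5. C5 carries an ethyl group and the group we vary. In one member that group is cyclopropyl, `CC[C@@:5]1(C2CC2)[CH2:3][C:9](=O)[O:1]1`, and in the other it is dioxolanyl, `CC[C@@:5]1(C2OCCO2)[CH2:3][C:9](=O)[O:1]1`. The cyclopropyl group joins C5 through one carbon of its ring, and the dioxolanyl group joins C5 through a carbon that bears two oxygen atoms.

Now the step itself, written for the cyclopropyl member: `CC[C@@:5]1(C2CC2)[CH2:3][C:9](=O)[O:1]1>>CC[C:5](C1CC1)=[CH2:3].O=[C:9]=[O:1]`. C5-O1 breaks and C3-C9 breaks. C3-C5 rises to a double bond, and O1-C9 rises to a double bond in the departing carbon dioxide. Our varied group therefore sits directly on an atom that loses a bond.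

From the structures alone, one would expect that position to matter for the barrier. The forecaster reasoned that positive character should gather at C5 in the transition state. The forecaster expected the cyclopropyl group to give electron density to that centre. The forecaster expected the two oxygens of the dioxolanyl group to pull electron density away from C5. The forecaster concluded that the cyclopropyl member should have the lower barrier. The forecaster judged that the gap between the two should be worth stating as a figure.

Throughout, energies are given in electronic energy at ωB97M-V/def2-TZVP//B3LYP-D3(BJ)/def2-SVP in the gas phase, unless something else is named, and a barrier is counted from the reactant at its lowest located minimum. The blind forecast that the cyclopropyl member would have the lower barrier holds: the barrier in electronic energy above the reactant at its lowest located minimum at ωB97M-V/def2-TZVP//B3LYP-D3(BJ)/def2-SVP in the gas phase for the cyclopropyl member, 35.6 kcal/mol, is lower than that for the 1,3-dioxolan-2-yl member, 40.0 kcal/mol. As for the size of the gap, the blind forecast of 4.0 kcal/mol for the gap by which the cyclopropyl member would lie below the other, both barriers taken in electronic energy above the reactant at its lowest located minimum at ωB97M-V/def2-TZVP//B3LYP-D3(BJ)/def2-SVP in the gas phase, came out 0.4 kcal/mol too small, which counts as a hit. Across this pair, the barrier in electronic energy above the reactant at its lowest located minimum at ωB97M-V/def2-TZVP//B3LYP-D3(BJ)/def2-SVP in the gas phase of the 1,3-dioxolan-2-yl member lies 4.4 kcal/mol above that of the cyclopropyl member.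

Next we look at each transition state and take the two breaking bonds one at a time. By bond order is meant the Wiberg bond order in the IAO basis, at B3LYP-D3(BJ)/def2-SVP. We start with C5-O1, the bond on the atom that carries the change, and with the mean of the two breaking bonds. The two members are about the same in the mean share of their change in bond order that the two breaking bonds have made and the share of its change in bond order that C5-O1 has made, all at the transition state.

Then we turn to C3-C9, the other bond that breaks. The share of its change in bond order that C3-C9 has made at the transition state of the 1,3-dioxolan-2-yl member, 39%, is larger than that at the transition state of the cyclopropyl member, 32%. Within each member, we can now compare the two bonds directly: C5-O1 is further along than C3-C9 at the transition state of the cyclopropyl member, and at the transition state of the 1,3-dioxolan-2-yl member, C3-C9 is less advanced than C5-O1.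

How evenly do the two bonds change in each member? The synchronicity at the transition state of the 1,3-dioxolan-2-yl member, 0.64, is larger than that at the transition state of the cyclopropyl member, 0.56.

Where does the step end, once the alkene and carbon dioxide have separated? The reaction energy in electronic energy between the separate, relaxed molecules of the two sides at ωB97M-V/def2-TZVP//B3LYP-D3(BJ)/def2-SVP in the gas phase for the cyclopropyl member, -3.9 kcal/mol, and that for the 1,3-dioxolan-2-yl member, -3.1 kcal/mol, are about the same.

Finally, we look once more at the two barriers: the barrier in electronic energy above the reactant at its lowest located minimum at B3LYP-D3(BJ)/def2-SVP in the gas phase for the cyclopropyl member, 31.4 kcal/mol, is lower than that for the 1,3-dioxolan-2-yl member, 35.1 kcal/mol.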